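Bonds to make and break, by atom label, straight from the drawing: `CC(=O)c1ccc([Se@@:8](=[O:5])[C@@H:2](C)[CH3:6])cc1>>CC(=O)c1ccc([Se:8][OH:5])cc1.C[CH:2]=[CH2:6]`.

The step drawn here, read from left to right, is a selenoxide syn elimination.

H6-O5 is the one new bond on the product side; H6-C6 and C2-Se8 are gone from it. Left of the arrow stands a single molecule, `CC(=O)c1ccc([Se@@](=O)C(C)C)cc1`: a selenoxide whose selenium, Se8, sits on a benzene ring with an acetyl group para to it, and whose other carbon substituent is an isopropyl group attached through C2. C2 is a secondary carbon. C6 is one of its two methyl carbons, and H6 is the one hydrogen of its three that moves. O5 is the oxygen drawn double to Se8, and Se8 is drawn as a stereocentre. Every species in the drawing is neutral, with no formal charge on Se8 or O5. Right of the arrow stand two molecules. The first, `CC(=O)c1ccc([Se:8][OH:5])cc1`, is the arylselenenic acid: O5 now carries the former H6 as a hydroxyl group, the link from selenium to this oxygen is drawn single, and Se8 carries no stereo mark. The second, `[CH2:6]=[CH:2]C`, is propene, with C2 and C6 as its alkene carbons: C6-C2 rises to a double bond.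

Throughout this class one molecule becomes two; both reaction energies are differences between the separate, relaxed molecules of the two sides, product side less reactant side; geometries, harmonic frequencies and energies are all computed at B3LYP-D3(BJ)/def2-SVP in the gas phase; each species counts as an ideal gas at 1 atm, 298.15 K.

The correction of this step is -14.4 kcal/mol: its reaction energy is 3.7 kcal/mol in electronic energy and -10.7 kcal/mol in free energy.

By itself the entropy term is -12.7 kcal/mol: each of the two products has translation and rotation of its own, where the one reactant had a single share; the remaining -1.7 kcal/mol of the correction comes from zero-point energy and thermal enthalpy.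

Over 8,144 computed steps of every class in which one molecule becomes two (up to 24 non-hydrogen atoms), the median of the corrections is -15.1 kcal/mol and four in five fall between -17.1 kcal/mol and -13.3 kcal/mol; for a step whose class is not counted, that gives: electronic reaction energy less 15.1 kcal/mol, margin 2.0 kcal/mol. That margin comes from the steps counted, most of which lose a small molecule, and does not hold for every class: many steps that split a molecule take off about 18 kcal/mol.

Narrowed to this class (106 counted steps) the median correction is -15.1 kcal/mol and four in five fall between -16.4 kcal/mol and -14.1 kcal/mol; this step lies inside that range.

The class's rule gives a further step's reaction energy in free energy as its electronic reaction energy less 15.1 kcal/mol, give or take 1.3 kcal/mol, as far as that range reaches from the median; neither margin says how accurate a reaction energy is at this level: each measures the spread of the correction.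

Here the rule by the count of molecules yields -11.4 kcal/mol and the calculation -10.7 kcal/mol: a gap of 0.7 kcal/mol, inside that rule's margin of 2.0 kcal/mol.

By the class's median, 3.7 kcal/mol less 15.1 kcal/mol, the estimate for this step is -11.4 kcal/mol: a gap of 0.7 kcal/mol to the computed -10.7 kcal/mol, inside the class's margin of 1.3 kcal/mol; the two estimates are equally close.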